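`[cH:9]1[cH:10][n:3][n:8][cH:6][n:7]1.CN(C)/[CH:1]=[CH:2]/C=O`

I must make C10-C2 and C6-C1 in `[cH:9]1[cH:10][n:3][n:8][cH:6][n:7]1.CN(C)/[CH:1]=[CH:2]/C=O>>CN(C)[C@H:1]1[C@H:6]2[N:8]=[N:3][C@H:10]([CH:9]=[N:7]2)[C@@H:2]1C=O`. As drawn, from left to right, this step is a Diels-Alder reaction of an azine with an alkene. No bond has to be broken outright.

I start with the ring, `[cH:9]1[cH:10][n:3][n:8][cH:6][n:7]1`. It has six atoms, three of them nitrogen: N3, N8 and N7. N3 and N8 are neighbours. C6 stands between N8 and N7. C10 stands between N3 and C9, and C9 is bonded to N7. So C10 and C6 lie opposite each other in the ring.

Now the other molecule, `CN(C)/[CH:1]=[CH:2]/C=O`. Its double bond is C2-C1. C1 carries the dimethylamino group and one hydrogen. C2 carries the aldehyde group and one hydrogen. The new bonds join C10 to C2 and C6 to C1. I take that pairing as fixed.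

Next I read the drawn product. C2-C1 drops to a single bond. N3-N8 rises to a double bond. C9-N7 rises to a double bond. C6 keeps its hydrogen and holds N8, N7 and C1. C10 keeps its hydrogen and holds N3, C9 and C2. C1 and C2 end up as a bridge across the ring.

I fix the conventions now. For the energies, barriers are counted from the complex of the two partners; unless something else is named they are given in electronic energy, in the gas phase, at B3LYP-D3(BJ)/def2-SVP. For the bonds, bond orders are Wiberg bond orders in the IAO basis.

I follow the path from the reactant end, with my eyes on C10-C2 and C6-C1. 24% of the way along the stretch of the path in which the bonds change the electronic energy at B3LYP-D3(BJ)/def2-SVP in the gas phase lies 22.2 kcal/mol above the complex of the two partners; C10-C2 measures 2.23 Å (bond order 0.20), C6-C1 measures 2.60 Å (0.09).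

Where does the transition state lie? The transition state comes at 52% of the stretch of the path in which the bonds change. What do C10-C2 and C6-C1 measure there? 52% of the way along the stretch of the path in which the bonds change the electronic energy at B3LYP-D3(BJ)/def2-SVP in the gas phase lies 31.1 kcal/mol above the complex of the two partners; C10-C2 measures 1.84 Å (bond order 0.60), C6-C1 measures 2.38 Å (0.25).

How high is that saddle point? The calculation gives a barrier in electronic energy above the complex of the two partners at B3LYP-D3(BJ)/def2-SVP in the gas phase that comes to 31.1 kcal/mol, and beside it stands a barrier in electronic energy above the complex of the two partners at ωB97M-V/def2-TZVP//B3LYP-D3(BJ)/def2-SVP in the gas phase that comes to 33.3 kcal/mol.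

Is the transition state early, central or late? Early or late is judged here by the bond orders: on average the two forming bonds have come 46% of their way at the transition state (early under 40%, late over 60%), which makes it central; the place on the way, in per cent of the stretch, is a second measure. Its shape is s-cis: the oxygen of the carbonyl group on C2 lies on the same side of its bond to C2 as the double bond C2-C1.

Do C10-C2 and C6-C1 change together or one after the other? Along the path C6-C1 lags behind C10-C2. How far along the stretch does each reach the midpoint of its change? C10-C2 has made half of its change by 44% of the stretch of the path in which the bonds change, and C6-C1 has made half of its change by 71% of that stretch. Which of the two has come further at the transition state? At the transition state, C6-C1 is less advanced than C10-C2. Along the path the bonds change in one stage.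

I check C10-C2 and C6-C1 once more. 99% of the way along the stretch of the path in which the bonds change the electronic energy at B3LYP-D3(BJ)/def2-SVP in the gas phase lies 17.7 kcal/mol above the complex of the two partners; C10-C2 measures 1.58 Å (bond order 0.90), C6-C1 measures 1.72 Å (0.81). At 99% of that stretch the path is not yet at its end: the energy there lies 4.3 kcal/mol above the minimum at the product end of the path. The calculation gives a reaction energy of 13.4 kcal/mol in electronic energy between the minima at the two ends of the path at B3LYP-D3(BJ)/def2-SVP in the gas phase. This step's reaction energy is better taken from ωB97M-V/def2-TZVP, which on the same geometries gives +4.9 kcal/mol.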